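The one bond that has to break in `C[C:7]1=[C:3](C)[C@@H:2](C2CC2)[C:6]1=O>>C[C:7](/[C:3](C)=[CH:2]\C1CC1)=[C:6]=O` is C6-C2, and no new bond is drawn between atoms that were apart. As drawn, from left to right, this step is an electrocyclic ring opening of a cyclobutenone to a vinylketene. The reactant holds a four-membered carbon ring. In that ring, C6 carries the carbonyl oxygen, C2 carries a hydrogen and the cyclopropyl group, and C3 and C7 carry one methyl group each. The drawn structures demand three further changes: C7-C3 drops to a single bond, C6-C7 rises to a double bond, and C3-C2 rises to a double bond. How long is C6-C2 at the saddle point? Do the three neighbouring bonds keep pace with it? Does charge shift between C6 and C2 on the way?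

The optimised structures place C6-C2 at 1.57 Å at the reactant end of the path and C6-C2 at 2.13 Å at the transition state. In what follows, the charges are IAO charges and the bond orders are of Wiberg's kind, in the IAO basis, at B3LYP-D3(BJ)/def2-SVP. The breaking bond appears as C6-C2 with a bond order of 0.39 at the transition state; C6-C2 stands at 59% of its change in bond order. The remaining bonds appear as C6-C7 with a bond order of 1.34, C3-C2 with a bond order of 1.32 and C7-C3 with a bond order of 1.33. At the carbonyl end, the calculation places C6 with a charge of 0.36 e at the reactant end of the path and C6 with a charge of 0.38 e at the transition state. The other end of the breaking bond has C2 with a charge of -0.15 e at the reactant end of the path and C2 with a charge of -0.21 e at the transition state.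

Where between reactant and product does this structure lie? The saddle point is central, and along the path the bonds change in one stage. How high is the saddle point, and where does the step end? Here the level is B3LYP-D3(BJ)/def2-TZVP//B3LYP-D3(BJ)/def2-SVP in the gas phase, energies are told in electronic energy and a barrier is measured from the minimum at the reactant end of the path, save where something else is named. The climb comes out as a 29.5 kcal/mol barrier at B3LYP-D3(BJ)/def2-TZVP//B3LYP-D3(BJ)/def2-SVP in the gas phase, in electronic energy, above the minimum at the reactant end of the path. The step closes with a reaction energy of 2.2 kcal/mol at B3LYP-D3(BJ)/def2-TZVP//B3LYP-D3(BJ)/def2-SVP in the gas phase, in electronic energy, between the minima at the two ends of the path.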